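`C[C:1]1=[N:7][N:9]=[C:3](N)[C:6]1=O`

Student: How high is the barrier for opening this ring at C6-C1, and what does the transition state look like?

Tutor: Let me begin with what a forecaster thought on seeing only the drawn structures. The forecaster reasoned that the ring, with its carbonyl group counted in, has an unfavourable electron count. It reasoned that opening the ring would relieve this and should therefore be helped along.

Look at the structures yourself. The reactant is `C[C:1]1=[N:7][N:9]=[C:3](N)[C:6]1=O`, a ring of five atoms. C1 carries a methyl group, C3 carries an amino group, and C6 is the carbonyl carbon between them. The product is `C[C-:1]=[N+:7]=[N:9][C:3](N)=[C:6]=O`, an open chain. Only one bond is cut: C6-C1 breaks. On one side of the cut, N9-N7 rises to a double bond, and C1, N7 and N9 end up as a nitrile imine unit with a formal negative charge on C1 and a formal positive charge on N7. On the other side, C6-C3 rises to a double bond, so that C6 becomes the central carbon of a ketene, while C3-N9 drops to a single bond.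

The forecaster went on from there. It reasoned that the methyl group and the spread of charge over the nitrile imine unit would make the negative charge on C1 easy to carry, though it was mistaken about the methyl group, a weak donor that does not usually stabilise a negative charge on carbon. The forecaster thought that the amino group on C3 would support the growing ketene, which is probably mistaken, since a π donor on that carbon usually destabilises a ketene. On the other side, the forecaster reasoned that a nitrile imine and a ketene would both be costly groups to make. It weighed the two sides and guessed a barrier that such a ring could cross without trouble. The forecaster expected C6-C1 to be stretched at the transition state but the two new groups not yet to have their final shape, and it guessed a central transition state.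

Now to the calculation, geometry before energy. The reacting atoms form a ring of five atoms at the transition state, and the path runs in one stage. The calculation gives C6-C1 measuring 1.50 Å at the reactant end of the path. At the saddle point it gives C6-C1 measuring 2.62 Å at the transition state, with a single imaginary frequency of 338i cm-1.

How much of the bond is left there? A word on terms: by bond order is meant the Wiberg bond order in the IAO basis, by charge the IAO charge, at B3LYP-D3(BJ)/def2-SVP. The calculation finds a C6-C1 bond order of 0.18 at the transition state, and C6-C1 has made 87% of its change in bond order. Around the rest of the former ring it gives a C1-N7 bond order of 2.05, an N9-N7 bond order of 1.41 and a C3-N9 bond order of 1.19. On the ketene side there is a C6-C3 bond order of 1.36.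

The charges on the two ends of the cut bond can be followed too. For C1 the calculation gives 0.06 e on C1 at the reactant end of the path and -0.02 e on C1 at the transition state. For C6 it gives 0.32 e on C6 at the reactant end of the path and 0.27 e on C6 at the transition state.

Then the energies, with the convention stated once: unless something else is named, an energy here is an electronic energy at ωB97M-V/def2-TZVP on geometries from B3LYP-D3(BJ)/def2-SVP in the gas phase, and a barrier is counted from the minimum at the reactant end of the path. The calculation gives a barrier of 72.1 kcal/mol in electronic energy above the minimum at the reactant end of the path at ωB97M-V/def2-TZVP//B3LYP-D3(BJ)/def2-SVP in the gas phase. For the whole step it gives a reaction energy of 65.7 kcal/mol in electronic energy between the minima at the two ends of the path at ωB97M-V/def2-TZVP//B3LYP-D3(BJ)/def2-SVP in the gas phase.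

That leaves the three guesses, one by one. On the height of the climb: the blind forecast of 27.0 kcal/mol for the barrier in electronic energy above the minimum at the reactant end of the path at ωB97M-V/def2-TZVP//B3LYP-D3(BJ)/def2-SVP in the gas phase came out 45.1 kcal/mol too low. On the length of the cut bond: the blind forecast of 2.12 Å for C6-C1 at the transition state came out 0.50 Å too short. On where the saddle point lies along the path: the blind forecast that the transition state would be central does not hold: the transition state is late.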